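Look at the step on the board with me: `CCOC(=O)[C:3]1=[C:9](C(F)(F)F)[C@H:1]2CC[C@@H:5]1[C:6]2=[O:7]>>CCOC(=O)[C:3]1=[CH:5]CC[CH:1]=[C:9]1C(F)(F)F.[C-:6]#[O+:7]`.

On seeing these structures, the forecaster pictured the carbonyl carbon C6 as a one-atom bridge across a six-membered ring. As drawn, from left to right, this step is a cheletropic loss of carbon monoxide from a cyclic ketone to a diene.

Read the drawing before anything else. C6 is bonded to C1 and to C5, and both of these bonds break. O7 leaves with C6 as carbon monoxide. What stays behind? C3 carries the ester group and C9 carries the trifluoromethyl group, and these two carbons share the double bond of the reactant. In the product, C1-C9 and C3-C5 are double bonds and C9-C3 is a single bond, so the ring now holds a conjugated diene, while C6-O7 has gone from a double bond to a triple bond.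

What would you predict from that alone? The forecaster reasoned that the double bond between C3 and C9 would assist the departure of the bridge. The forecaster argued that the two breaking bonds should lengthen nearly in step because neither substituent stands on a bridgehead. It reasoned that C1-C6 should be a little the longer of the two, on the mistaken premise that C1 should be less able to carry the developing radical-like character (C1 is better able to, through allylic delocalisation towards the ester, and it is better stabilisation that favours a longer breaking bond). The ester and trifluoromethyl groups should pull some density out of the developing diene, and that should raise the barrier somewhat. The forecaster judged that release of the bicyclic skeleton and the gain of a conjugated diene would push the step strongly forward, and it concluded that the transition state should be early. The forecaster guessed a value for the barrier and for each of the two distances.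

Now to the calculation, and to the geometry. How far apart do C1 and C6 stand along the path? The optimised structures have a C1-C6 distance of 1.56 Å at the reactant end of the path and a C1-C6 distance of 2.17 Å at the transition state. The forecast of 2.12 Å for C1-C6 is 0.05 Å shorter than the calculated value and counts as a hit.

And C5 and C6? Here the path runs from a C5-C6 distance of 1.55 Å at the reactant end of the path to a C5-C6 distance of 2.05 Å at the transition state. The forecast of 2.06 Å for C5-C6 is 0.01 Å longer than the calculated value and counts as a hit. Set the two side by side: C1-C6 at the transition state, 2.17 Å, is longer than C5-C6, 2.05 Å.

Distances are one measure, and electrons give you another. By bond order is meant the Wiberg bond order in the IAO basis, by charge the IAO charge, at B3LYP-D3(BJ)/def2-SVP. The bond order of C1-C6 at the transition state, 0.35, is smaller than that of C5-C6, 0.42. In the ring, the saddle point has C1-C9 with a bond order of 1.40 at the transition state, C3-C5 with a bond order of 1.34 and C9-C3 with a bond order of 1.32. The departing pair of atoms shows C6-O7 with a bond order of 2.28.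

What do the charges do on the three carbons that lose their bonds to one another? The bridge carbon C6 carries 0.40 e on C6 at the reactant end of the path and then 0.21 e on C6 at the transition state. On the bridgehead C1 you find -0.16 e on C1 at the reactant end of the path and then -0.11 e on C1 at the transition state. On the bridgehead C5 you find -0.16 e on C5 at the reactant end of the path and then -0.08 e on C5 at the transition state.

Next, how far has the step come at its saddle point? Along the path the bonds change in one stage. C1-C6 has made 61% of its change in bond order at the transition state, and C5-C6 has made 54% of its change in bond order. On average the two breaking bonds stand at 58% of their change in bond order. The calculation also assigns a synchronicity of 0.94 at the transition state. The blind forecast that the transition state would be early does not hold: the saddle point is central.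

That leaves the energies, so here is the convention for them. Energies are given in free energy (harmonic, 1 M) at ωB97M-V/def2-TZVP//B3LYP-D3(BJ)/def2-SVP in the gas phase, unless something else is named, and a barrier is counted from the minimum at the reactant end of the path. For the step as a whole, the calculation arrives at a -3.2 kcal/mol reaction energy in free energy (harmonic, 1 M) between the minima at the two ends of the path at ωB97M-V/def2-TZVP//B3LYP-D3(BJ)/def2-SVP in the gas phase. And how high is the climb on the way there? The answer is a barrier in free energy (harmonic, 1 M) above the minimum at the reactant end of the path at ωB97M-V/def2-TZVP//B3LYP-D3(BJ)/def2-SVP in the gas phase that comes to 32.4 kcal/mol. The blind forecast of 18.0 kcal/mol for the barrier in free energy (harmonic, 1 M) above the minimum at the reactant end of the path at ωB97M-V/def2-TZVP//B3LYP-D3(BJ)/def2-SVP in the gas phase lies 14.4 kcal/mol under the calculated value.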